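`CC/[C:7](C)=[S+:3]/[O-:6].c1coc([C:2]#[CH:4])n1`

Five atoms make up the ring in which the bonds change: C7, S3 and O6 from one molecule, C2 and C4 from the other. The first molecule is the sulfine `CC/[C:7](C)=[S+:3]/[O-:6]`. Its three reacting atoms form a chain that starts at C7, runs through S3 and ends at the terminal oxygen O6. As drawn, C7 is double-bonded to S3, S3 carries a formal positive charge and O6 a formal negative charge. C7 bears a methyl group and an ethyl group, and the ethyl group stands trans to O6 across the carbon-sulfur double bond. The second molecule is the terminal alkyne `[CH:4]#[C:2]c1ncco1`. Its triple bond joins C4, which carries a hydrogen, to C2, which carries an oxazole ring. The ring is attached to C2 through its carbon between nitrogen and oxygen, and none of its own bonds appears among those that change.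

In this step, two bonds form: C7-C4 joins the alkyl-bearing carbon to the hydrogen-bearing end of the alkyne, and O6-C2 joins the oxygen to the oxazole-bearing carbon. In the same step, C7-S3 drops to a single bond and C4-C2 drops to a double bond. The product `CC[C@@:7]1(C)[CH:4]=[C:2](c2ncco2)[O:6][S:3]1` has no formal charges. Its new five-membered ring runs from S3 to O6, on to C2 and C4, and back through C7 to S3. Each group stays on its original atom. The oxazole ring sits on C2, which is also bonded to O6, and the hydrogen sits on C4. The methyl and ethyl groups both remain on C7, now a saturated ring carbon bonded to S3 and C4, and a stereocentre drawn with one configuration.

A card of this reaction's class is counted over 43 reactions that we have computed ourselves, each with a path that joins its two ends; each is, as drawn, a 1,3-dipolar cycloaddition of a sulfine (a thiocarbonyl oxide) to an alkyne; all of them are computed here along the path that bonds the substituted carbon of the alkyne to the oxygen end of the dipole, and vary in the group trans to the oxygen on the thiocarbonyl S-oxide's methyl-bearing carbon and in the group on the triple bond. At ωB97M-V/def2-TZVP//B3LYP-D3(BJ)/def2-SVP in the gas phase, all energies are electronic; a barrier counts from the separated molecules. The card's barriers have a median of 21.2 kcal/mol; eight of ten lie between 18.5 kcal/mol and 23.8 kcal/mol. How far such an estimate carries, the members show: left out in turn and given the median of the others, they are missed by 1.7 kcal/mol on the mean; for 60% of them the estimate lies within two kcal/mol. Made without this reaction, the estimate is 21.0 kcal/mol. The barrier from the calculation itself is 23.2 kcal/mol. Against the card's middle eight tenths this barrier lies inside the span. At 2.2 kcal/mol too low, the estimate's miss is about as large as the card's mean error of 1.7 kcal/mol. At the saddle point, C7-C4: between 2.06 Å and 2.26 Å in eight of ten of the card's reactions, 2.13 Å by the card's estimate, 2.03 Å in the calculation; O6-C2: between 2.08 Å and 2.44 Å in eight of ten of the card's reactions, 2.28 Å by the card's estimate, 2.55 Å in the calculation. Judged by how far the bond changes have come, the transition state is early.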